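In the reaction as drawn, `O=[C:2]=[C:8](F)F.CCOC(=O)[C:3]#[C:1]C(F)(F)F>>CCOC(=O)[C:3]1=[C:1](C(F)(F)F)[C:2](=O)[C:8]1(F)F`, two fluorine atoms sit on the reacting atom C8 and a doubly bonded oxygen on the reacting atom C2, while an ethyl ester group sits on C3 and a trifluoromethyl group on C1. The step drawn here, read from left to right, is a [2+2] cycloaddition of a ketene with an alkyne to a cyclobutenone. The ketene `O=[C:2]=[C:8](F)F` is a cumulated chain of oxygen, C2 and C8, in which C2 carries no further substituent. The alkyne `CCOC(=O)[C:3]#[C:1]C(F)(F)F` has a triple bond between C3 and C1, and neither of these carbons bears a hydrogen: the carbonyl carbon of the ester is attached to C3, and the carbon of the trifluoromethyl group is attached to C1. Two bonds form, C8-C3 and C2-C1. This pairing joins the difluorinated carbon of the ketene to the alkyne carbon bearing the ester, and the ketene's carbonyl carbon to the alkyne carbon bearing the trifluoromethyl group. C8-C2, the double bond of the ketene, drops to a single bond. C1-C3, the triple bond of the alkyne, is drawn as a double bond on the product side. The product `CCOC(=O)[C:3]1=[C:1](C(F)(F)F)[C:2](=O)[C:8]1(F)F` contains a new four-membered carbocycle, in which C2 is a ketone carbon and C8 is a saturated ring carbon bearing both fluorines.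

Both barriers are electronic energies in the gas phase, counted from the separated molecules, on geometries from B3LYP-D3(BJ)/def2-SVP. From B3LYP/def2-SVP to B3LYP-D3(BJ)/def2-SVP this step's barrier goes from 11.9 kcal/mol to 5.7 kcal/mol: by -6.2 kcal/mol. Computed alike, 102 steps of its class show a median move of -6.8 kcal/mol; eight of ten of those steps lie between -9.3 kcal/mol and -4.7 kcal/mol: this step lies inside that span. The barrier at B3LYP-D3(BJ)/def2-SVP of a next step computed alike is estimated by its barrier at B3LYP/def2-SVP with the class's median added, give or take 2.5 kcal/mol: the sum lay that near in eight of ten or more of the steps counted. The bare distance between this step's two barriers is 6.2 kcal/mol; the median puts the sum at 5.1 kcal/mol, a distance of 0.6 kcal/mol: within the allowance. None of the 102 steps counted is this step.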